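I begin with the reactant, `CS[C:6](=[S:2])[O:8][C@:4]1(C(F)(F)F)CCC[CH2:5]1`. C4 carries the trifluoromethyl group and O8, and it belongs to a five-membered carbon ring. Next to it in that ring stands C5, which holds H5. O8 is bonded to C6. C6 is double-bonded to S2 and also carries a methylthio group.

The products are `CS[C:6]([SH:2])=[O:8]` and `FC(F)(F)[C:4]1=[CH:5]CCC1`. So I compare the two sides. The H5-S2 bond forms. The H5-C5 bond breaks, and the C4-O8 bond breaks too. C5-C4 rises to a double bond. O8-C6 rises to a double bond. C6-S2 drops to a single bond. At the saddle point the reacting atoms form a ring of six atoms: H5, S2, C6, O8, C4 and C5.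

The step drawn here, read from left to right, is a Chugaev elimination.

The saddle point and the minima on both sides were optimised at B3LYP-D3(BJ)/def2-SVP. Every other level here is a single point on those geometries. I have three questions. How high is the barrier? What is the reaction energy? How far does each number differ from level to level?

The setting, unless another is named: electronic energy, B3LYP-D3(BJ)/def2-SVP, the gas phase, with a barrier measured from the reactant at its lowest located minimum. For the saddle point, the calculation gives a barrier that comes to 29.0 kcal/mol above the reactant at its lowest located minimum, in electronic energy at B3LYP-D3(BJ)/def2-SVP in the gas phase. Between the two sides I find a reaction energy of 10.4 kcal/mol between the separate, relaxed molecules of the two sides, in electronic energy at B3LYP-D3(BJ)/def2-SVP in the gas phase.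

Now the other levels, one functional after another, and one basis set after another within each.

I take the first one now. The saddle point comes out with a barrier that comes to 31.5 kcal/mol above the reactant at its lowest located minimum, in electronic energy at PBE0-D3(BJ)/def2-SVP//B3LYP-D3(BJ)/def2-SVP in the gas phase. The two sides give a reaction energy of 13.6 kcal/mol between the separate, relaxed molecules of the two sides, in electronic energy at PBE0-D3(BJ)/def2-SVP//B3LYP-D3(BJ)/def2-SVP in the gas phase. From B3LYP-D3(BJ)/def2-SVP to PBE0-D3(BJ)/def2-SVP//B3LYP-D3(BJ)/def2-SVP the barrier, counted from the reactant at its lowest located minimum, rises by 2.5 kcal/mol; both barriers are in electronic energy in the gas phase.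

I keep that functional and change the basis set. Here I note a barrier that comes to 30.7 kcal/mol above the reactant at its lowest located minimum, in electronic energy at PBE0-D3(BJ)/def2-TZVP//B3LYP-D3(BJ)/def2-SVP in the gas phase. For the two sides I note a reaction energy of 7.3 kcal/mol between the separate, relaxed molecules of the two sides, in electronic energy at PBE0-D3(BJ)/def2-TZVP//B3LYP-D3(BJ)/def2-SVP in the gas phase. From B3LYP-D3(BJ)/def2-SVP to PBE0-D3(BJ)/def2-TZVP//B3LYP-D3(BJ)/def2-SVP the barrier, counted from the reactant at its lowest located minimum, rises by 1.7 kcal/mol; both barriers are in electronic energy in the gas phase.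

Next functional. The saddle point has a barrier that comes to 33.2 kcal/mol above the reactant at its lowest located minimum, in electronic energy at ωB97X-D/6-311+G(d,p)//B3LYP-D3(BJ)/def2-SVP in the gas phase. The two sides have a reaction energy of 6.2 kcal/mol between the separate, relaxed molecules of the two sides, in electronic energy at ωB97X-D/6-311+G(d,p)//B3LYP-D3(BJ)/def2-SVP in the gas phase. From B3LYP-D3(BJ)/def2-SVP to ωB97X-D/6-311+G(d,p)//B3LYP-D3(BJ)/def2-SVP the barrier, counted from the reactant at its lowest located minimum, rises by 4.2 kcal/mol; both barriers are in electronic energy in the gas phase.

I keep that functional again and take another basis set. I write down a barrier that comes to 34.2 kcal/mol above the reactant at its lowest located minimum, in electronic energy at ωB97X-D/def2-TZVP//B3LYP-D3(BJ)/def2-SVP in the gas phase. Beside it I write a reaction energy of 4.9 kcal/mol between the separate, relaxed molecules of the two sides, in electronic energy at ωB97X-D/def2-TZVP//B3LYP-D3(BJ)/def2-SVP in the gas phase. From B3LYP-D3(BJ)/def2-SVP to ωB97X-D/def2-TZVP//B3LYP-D3(BJ)/def2-SVP the barrier, counted from the reactant at its lowest located minimum, rises by 5.2 kcal/mol; both barriers are in electronic energy in the gas phase.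

One more remains. The saddle point receives a barrier that comes to 39.0 kcal/mol above the reactant at its lowest located minimum, in electronic energy at M06-2X/6-31G(d)//B3LYP-D3(BJ)/def2-SVP in the gas phase. The two sides receive a reaction energy of 17.1 kcal/mol between the separate, relaxed molecules of the two sides, in electronic energy at M06-2X/6-31G(d)//B3LYP-D3(BJ)/def2-SVP in the gas phase. From B3LYP-D3(BJ)/def2-SVP to M06-2X/6-31G(d)//B3LYP-D3(BJ)/def2-SVP the barrier, counted from the reactant at its lowest located minimum, rises by 10.0 kcal/mol; both barriers are in electronic energy in the gas phase.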